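Which groups sit at the reacting atoms? The reaction as drawn answers that: `CS[C:8](=[S:3])[O:5][C@@H:6](C)[CH2:1]C#N>>CS[C:8]([SH:3])=[O:5].C/[CH:6]=[CH:1]/C#N`. C8 bears a methylsulfanyl group, a double bond to S3 and a single bond to O5. O5 links C8 to C6, a stereocentre that carries a methyl group and one hydrogen. C1, the neighbour of C6, bears the cyano group, H1 and one further hydrogen.

The step drawn here, read from left to right, is a Chugaev elimination.

What stands on each side? On the left stands one molecule, `CSC(=S)O[C@@H](C)CC#N`, a dithiocarbonate ester. On the right stand two. One is `CS[C:8]([SH:3])=[O:5]`, with the former H1 on S3 and with O5 as its carbonyl oxygen. The other is `C/[CH:6]=[CH:1]/C#N`, a nitrile with a methyl group on C6 and the cyano group on C1, drawn trans across the double bond between these two carbons.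

Which bonds are new, and which are gone? H1 passes from C1 to S3: the H1-C1 bond breaks and the H1-S3 bond forms. The C6-O5 bond breaks. C1-C6 rises to a double bond, O5-C8 rises to a double bond, and C8-S3 drops to a single bond. At the transition state the reacting atoms form a ring of six atoms: H1, S3, C8, O5, C6 and C1.

Reaction energies are differences between the separate, relaxed molecules of the two sides; all energies are electronic energies in the gas phase; both levels are run on one set of geometries, from B3LYP-D3(BJ)/def2-SVP.

From B3LYP-D3(BJ)/def2-SVP to B3LYP-D3(BJ)/def2-TZVP this step's reaction energy goes from 13.4 kcal/mol to 8.0 kcal/mol; the shift is -5.4 kcal/mol.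

Among the 148 steps counted for this class, the median shift is -5.9 kcal/mol, with eight of ten between -7.3 kcal/mol and -5.0 kcal/mol; this step, one of those counted, lies inside that span.

Given a further step of the class, the class's rule gives its reaction energy at B3LYP-D3(BJ)/def2-TZVP as the one at B3LYP-D3(BJ)/def2-SVP less 5.9 kcal/mol, usually to within 1.4 kcal/mol, as far as that span reaches from the median; the margin is on the shift between the two levels alone, not on how accurate either level is.

Worked on this step, 13.4 kcal/mol less 5.9 kcal/mol makes 7.5 kcal/mol; at B3LYP-D3(BJ)/def2-TZVP the calculation gives 8.0 kcal/mol; 0.5 kcal/mol apart, inside the margin.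

How often such an estimate holds was counted on some computed cases of the class; for further cases it may hold less often.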